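Bonds to make in `C1CC1[C:7]#[N+:5][O-:8].C[C:3]#[CH:1]>>C[c:3]1[o:8][n:5][c:7](C2CC2)[cH:1]1`: C7-C1 forms between the nitrile carbon and the terminal alkyne carbon, and O8-C3 forms between the oxide oxygen and the internal alkyne carbon. Now the partners. One molecule is cyclopropyl nitrile oxide: C7 carries the cyclopropyl group and is triple-bonded to N5, which has the formal plus charge, and N5 holds O8, which has the formal minus charge. The other is propyne: C1 carries a single hydrogen, C3 carries the methyl group, and the two carbons share a triple bond. As the new bonds form, C7-N5 drops to a double bond, and C1-C3 drops to a double bond too. The product is an isoxazole, a new five-membered ring. In it C7 bears the cyclopropyl group, C3 the methyl group and C1 its hydrogen, and neither N5 nor O8 carries a formal charge.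

42 reactions that we have computed ourselves make up a card (the numbers of one class's reactions, counted together) of this reaction's class: each is, as drawn, a 1,3-dipolar cycloaddition of a nitrile oxide to an alkyne; without exception they pair a nitrile oxide with a terminal alkyne; the card takes, of each reaction, the path that bonds the substituted carbon of the alkyne to the oxygen end of the dipole. The setting: electronic energy, ωB97M-V/def2-TZVP//B3LYP-D3(BJ)/def2-SVP, the gas phase; a barrier is measured from the separated molecules. On the card the middle eight tenths of the barriers run from 8.6 kcal/mol to 14.7 kcal/mol, around a median of 11.2 kcal/mol. Tried on its own members, each left out in turn, the median of the others misses the calculated barrier by 2.3 kcal/mol on the mean; 50% of these estimates lie within two kcal/mol. For this reaction, left out of the count, the card says 11.1 kcal/mol. This reaction's barrier from the calculation itself is 14.0 kcal/mol. Among the card's barriers this one lies inside the span that holds eight of ten. The estimate came out 2.9 kcal/mol too low, a miss larger than the card's mean error of 2.3 kcal/mol. At the saddle point, in eight of ten of the card's reactions C7-C1 measures between 2.10 Å and 2.21 Å; the card's estimate is 2.16 Å, the calculated length 2.20 Å; in eight of ten of the card's reactions O8-C3 measures between 2.39 Å and 3.02 Å; the card's estimate is 2.68 Å, the calculated length 2.41 Å.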